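What stays the same in both reactions is the reacting core, and we can read it off the two drawings on the board: the 4-bromophenyl member, `Brc1ccc([S@:5]([S:6][CH3:9])=[O:4])cc1>>[CH2:9]=[S:6].Brc1ccc([S:5][OH:4])cc1`, and the isopropyl member, `CC(C)[S@:5]([S:6][CH3:9])=[O:4]>>[CH2:9]=[S:6].CC(C)[S:5][OH:4]`. In each, a methyl carbon, C9, sits on S6, S6 is bonded to S5, and S5 carries O4. Let us follow the atoms. H9-C9 breaks, H9-O4 forms, and S6-S5 breaks. S5-O4 drops from a double to a single bond, C9-S6 gains double-bond character, and the piece that comes away is the same small molecule in both cases.

What differs is one group, the one on S5: a 4-bromophenyl ring in one member, an isopropyl group in the other. That group stands directly on an atom that loses a bond, and that atom also holds O4, the oxygen that receives H9.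

So we have some open questions on the board. Does a swap at S5 reach the barrier at all? Does it touch S6-S5, the bond on the very atom we changed? Do the two bonds to H9 feel it?

We need a convention for the energies. Unless something else is named, barriers are counted from the reactant at its lowest located minimum and given in electronic energy, in the gas phase, at ωB97M-V/def2-TZVP//B3LYP-D3(BJ)/def2-SVP. Now the swap itself: from the 4-bromophenyl member to the isopropyl member the barrier in electronic energy above the reactant at its lowest located minimum at ωB97M-V/def2-TZVP//B3LYP-D3(BJ)/def2-SVP in the gas phase goes down by 1.7 kcal/mol, from 29.9 kcal/mol to 28.2 kcal/mol.

Next we look at each saddle point in turn. By bond order is meant the Wiberg bond order in the IAO basis, at B3LYP-D3(BJ)/def2-SVP. The bond to ask about now is S6-S5, on the atom with the changed group. Then comes H9-O4, on the neighbouring oxygen, and then H9-C9, out at the methyl carbon.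

How far has each come in the 4-bromophenyl member? In the calculation, at the transition state of the 4-bromophenyl member, H9-O4, H9-C9 and S6-S5 are about equally far along. And where do the two bonds to H9 stand in the isopropyl member? Here H9-C9 and H9-O4 are about equally far along at the transition state of the isopropyl member. Let us set the two members side by side, bond by bond: the two members are about the same in the mean share of their change in bond order that the three forming and breaking bonds have made, the share of its change in bond order that H9-O4 has made, the share of its change in bond order that H9-C9 has made, the share of its change in bond order that S6-S5 has made and the synchronicity, all at the transition state.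

Where does the step end? For the far side of the path, the reaction energy in electronic energy between the separate, relaxed molecules of the two sides at ωB97M-V/def2-TZVP//B3LYP-D3(BJ)/def2-SVP in the gas phase for the 4-bromophenyl member, 26.1 kcal/mol, and that for the isopropyl member, 26.6 kcal/mol, are about the same. One more pair of barriers goes on the board, from the geometry's own method: the barrier in electronic energy above the reactant at its lowest located minimum at B3LYP-D3(BJ)/def2-SVP in the gas phase for the 4-bromophenyl member, 18.3 kcal/mol, and that for the isopropyl member, 17.9 kcal/mol, are about the same.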